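I begin where the forecaster began, with the atoms that move. The starting molecule is `C[CH2:2][CH2:5][C:7](O)(O)[CH:8]=O`. C7 carries two hydroxyl groups and the formyl carbon C8. C5 links C7 to C2. The products are `O[C:7](O)=[CH2:5]` and `C[CH2:2][CH:8]=O`. I read off the changes. C7-C8 breaks. C5-C2 breaks. C2-C8 forms. C7-C5 rises to a double bond. C2, C5, C7 and C8 close a ring of four atoms at the saddle point.

The forecaster pictured a formyl group shifting from C7 to C2 through that one cyclic transition state. It reasoned that such a four-centre shift would get scant orbital help. The forecaster argued that C8 would have to be partly bonded to both C7 and C2 while the link between C2 and C5 was already weakened. It thought that the two hydroxyl groups might ease the birth of the new double bond somewhat, and that the carbonyl group could take up some electron density. The forecaster concluded that the barrier would still lie above the range of allowed pericyclic processes. It reasoned that making the enediol would cost energy, so the step should not run strongly toward products. From that the forecaster inferred a balanced saddle point, which it guessed to be central. It expected C7-C8 and C2-C8 to be of comparable length there, both stretched beyond a normal single bond, with C8 expected to bridge roughly evenly.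

Now I go through the computed structure, bond by bond. I take the new bond to start. The optimised saddle point has a C2-C8 distance of 1.95 Å at the transition state. The forecast of 2.15 Å for C2-C8 was 0.20 Å too long. I move on to the bond that C8 gives up. It starts from a C7-C8 distance of 1.54 Å at the reactant end of the path, and the saddle point shows a C7-C8 distance of 1.67 Å at the transition state. For this length, the forecast of 2.10 Å for C7-C8 was 0.43 Å too long. The third bond is left, and C7-C8 at the transition state, 1.67 Å, is shorter than C5-C2, 2.26 Å.

Lengths are one measure. I want bond orders too. A word on definitions: the bond orders are of Wiberg's kind, in the IAO basis and the charges are IAO charges, at B3LYP-D3(BJ)/def2-SVP. Then I take the bonds in turn. C5-C2 stands at 69% of its change in bond order at the transition state. C2-C8 stands at 50% of its change in bond order. C7-C8 stands at 28% of its change in bond order. In the mean, the three forming and breaking bonds have made 49% of their change in bond order on average. Where on the path does that put the saddle point? The blind forecast that the transition state would be central holds: the transition state is central.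

I check the motion across the top. The saddle point carries a single imaginary frequency of 838i cm-1. Within that mode, of the stretching of the three forming and breaking bonds in the imaginary mode, C2-C8 makes up 53%.

The height is left. The convention comes before any energy: barriers are counted from the minimum at the reactant end of the path; unless something else is named they are given in electronic energy, in the gas phase, at ωB97M-V/def2-TZVP//B3LYP-D3(BJ)/def2-SVP. The two ends of the path are separated by a reaction energy of 11.4 kcal/mol in electronic energy between the minima at the two ends of the path at ωB97M-V/def2-TZVP//B3LYP-D3(BJ)/def2-SVP in the gas phase. The calculation gives a barrier in electronic energy above the minimum at the reactant end of the path at ωB97M-V/def2-TZVP//B3LYP-D3(BJ)/def2-SVP in the gas phase that comes to 89.4 kcal/mol. The blind forecast of 72.0 kcal/mol for the barrier in electronic energy above the minimum at the reactant end of the path at ωB97M-V/def2-TZVP//B3LYP-D3(BJ)/def2-SVP in the gas phase was 17.4 kcal/mol too low.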